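We begin with the bonds, and we read them from the drawing on the board: `F[Si:7](F)(F)[CH2:4]/[CH:3]=[CH:8]/c1ccc(Br)cc1>>F[Si:7](F)(F)[C@H:8](c1ccc(Br)cc1)[CH:3]=[CH2:4]`. Si7-C4 breaks and Si7-C8 forms. The silicon with its three fluorines leaves the methylene end C4 and arrives at C8, the carbon that bears the ring with the bromine. Between these carbons, C3-C8 drops to a single bond and C4-C3 rises to a double bond. The step drawn here, read from left to right, is a 1,3-silyl shift of an allylsilane.

Some questions stay open at this point. How high does the saddle point lie? Which kind of energy do we mean when we say barrier? And from which minimum do we start the count?

We fix our terms before we write any energy: barriers are counted from the reactant at its lowest located minimum; unless something else is named they are given in electronic energy, in the gas phase, at ωB97M-V/def2-TZVP//B3LYP-D3(BJ)/def2-SVP. On those terms the step has a barrier of 47.6 kcal/mol at ωB97M-V/def2-TZVP//B3LYP-D3(BJ)/def2-SVP in the gas phase, in electronic energy, above the reactant at its lowest located minimum.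

Now we walk through the kinds of energy, one at a time, beginning from the bare electronic energy. Zero-point energy comes in next, and the step has a barrier of 46.7 kcal/mol at ωB97M-V/def2-TZVP//B3LYP-D3(BJ)/def2-SVP in the gas phase, in electronic energy with zero-point energy, above the reactant at its lowest located minimum. At B3LYP-D3(BJ)/def2-SVP in the gas phase, electronic energy with zero-point energy in place of electronic energy moves the barrier, counted from the reactant at its lowest located minimum, by 0.9 kcal/mol, which counts as about the same.

Enthalpy is our next stop. The enthalpy of activation is the difference in heat content, at constant pressure, between the transition state and the reactant. Here we write a barrier of 46.2 kcal/mol at ωB97M-V/def2-TZVP//B3LYP-D3(BJ)/def2-SVP in the gas phase, in enthalpy, above the reactant at its lowest located minimum. At B3LYP-D3(BJ)/def2-SVP in the gas phase, enthalpy in place of electronic energy lowers the barrier, counted from the reactant at its lowest located minimum, by 1.4 kcal/mol.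

With free energy we arrive at a barrier of 48.9 kcal/mol at ωB97M-V/def2-TZVP//B3LYP-D3(BJ)/def2-SVP in the gas phase, in free energy (harmonic, 1 atm), above the reactant at its lowest located minimum. At B3LYP-D3(BJ)/def2-SVP in the gas phase, free energy (harmonic, 1 atm) in place of electronic energy raises the barrier, counted from the reactant at its lowest located minimum, by 1.3 kcal/mol. The low modes are the next item, and we write a barrier of 48.0 kcal/mol at ωB97M-V/def2-TZVP//B3LYP-D3(BJ)/def2-SVP in the gas phase, in free energy (low modes after Grimme, 1 atm), above the reactant at its lowest located minimum. The standard state ends this list, with a barrier of 48.9 kcal/mol at ωB97M-V/def2-TZVP//B3LYP-D3(BJ)/def2-SVP in the gas phase, in free energy (harmonic, 1 M), above the reactant at its lowest located minimum beside a barrier of 48.0 kcal/mol at ωB97M-V/def2-TZVP//B3LYP-D3(BJ)/def2-SVP in the gas phase, in free energy (low modes after Grimme, 1 M), above the reactant at its lowest located minimum.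

Where do we put the zero? The drawing shows one molecule on each side, with no partners to separate. The minimum at the reactant end of the path is a starting point of its own, and from it the step has a barrier of 47.1 kcal/mol at ωB97M-V/def2-TZVP//B3LYP-D3(BJ)/def2-SVP in the gas phase, in electronic energy, above the minimum at the reactant end of the path.

Where does the step lead? The path ends with a 5.8 kcal/mol reaction energy at B3LYP-D3(BJ)/def2-SVP in the gas phase, in electronic energy, between the minima at the two ends of the path. The calculation finds a 5.1 kcal/mol reaction energy at ωB97M-V/def2-TZVP//B3LYP-D3(BJ)/def2-SVP in the gas phase, in electronic energy, between the minima at the two ends of the path.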